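In the reaction `CCC[CH2:7][C:3]Cl>>CCC/[CH:7]=[CH:3]\Cl`, the bond to be made is H7-C3 and the bond to be broken is H7-C7. The step drawn here, read from left to right, is a 1,2-shift of hydrogen in a singlet carbene. The reactant is an open chain of five carbon atoms, with no ring and no formal charge. At one end of the chain stands C3, the carbene carbon, which as drawn has two bonds: one to chlorine and one to C7. C3 bears no hydrogen. C7 is the neighbouring methylene carbon; besides its bond to C3, it carries H7, a second hydrogen without a label, and a propyl group. This propyl group is an unbranched chain of three carbons that ends in a methyl group. The reacting atoms are C3, C7 and H7. H7 is bonded to C7 in the reactant and has no bond to C3, and C7-C3 is drawn there as a single bond. The chlorine stays on C3 on both sides of the arrow, and the propyl group stays on C7; neither of these two attachments is made or broken. No atom of the propyl group changes its bonds. Reactant and product hold the same atoms and are isomers, and no second species stands on either side of the arrow. What is new in the product is H7-C3 and a double bond: H7-C7 is lost, H7-C3 forms, and C7-C3 rises to a double bond. C3 now bears chlorine and the former H7, C7 bears its unnamed hydrogen and the propyl group, and as drawn the propyl group and the chlorine stand on the same side of the double bond. B3LYP-D3(BJ)/def2-SVP for energies, geometries and harmonic frequencies alike, an ideal gas at 298.15 K and 1 atm; in this class one molecule passes through the saddle point, and barriers count from the reactant at its lowest located minimum. From electronic to Gibbs free energy a barrier adds three changes: zero-point energy, thermal enthalpy, and entropy times minus the temperature. This reaction's barrier: 8.5 kcal/mol in electronic energy, 7.0 kcal/mol in free energy; the correction is -1.5 kcal/mol. Four in five of 117 counted reactions of the class show a correction from -2.6 kcal/mol to -0.8 kcal/mol, median -1.6 kcal/mol; here it lies inside that range. For a further reaction of the class: its electronic barrier less 1.6 kcal/mol, margin 1.0 kcal/mol: enough in at least four of five counted reactions. What the median correction gives here, 6.9 kcal/mol, misses the computed 7.0 kcal/mol by 0.1 kcal/mol: inside the margin.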